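`C[N:2]1C[C@H:3]1[C:5]#N`

Two bonds have to change as drawn: N2-C5 forms and C3-C5 breaks. That is the whole step, written `C[N:2]1C[C@H:3]1[C:5]#N>>C[N+:2]1([C:5]#N)C[CH-:3]1`. In the starting aziridine `C[N:2]1C[C@H:3]1[C:5]#N` the cyano group hangs on the ring carbon C3, and the ring nitrogen N2, which is bonded to C3, carries a methyl group. In `C[N+:2]1([C:5]#N)[CH-:3]C1` the cyano carbon C5 sits on N2. N2 now carries a formal positive charge, and C3 is left with a formal negative charge right beside it. The small ring itself is drawn intact on both sides, so what happens is a shift of the cyano group from one ring atom to its neighbour.

At the saddle point the reacting atoms N2, C3 and C5 form a ring of three atoms. The saddle point and the minima on both sides of it were optimised at B3LYP-D3(BJ)/def2-SVP in the gas phase; the other two levels are single points on those structures.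

As a bench chemist I read a paper's barrier as a barrier at some level. How high is the climb for this cyano shift? What do the other two levels give for the same saddle point? And how do the energies of the two ends compare at each?

A word on bookkeeping comes before any energy: barriers are counted from the minimum at the reactant end of the path; unless something else is named they are given in electronic energy, in the gas phase, at B3LYP-D3(BJ)/def2-SVP. For the cyano shift the calculation gives an 81.1 kcal/mol barrier in electronic energy above the minimum at the reactant end of the path at B3LYP-D3(BJ)/def2-SVP in the gas phase. Next in line, the calculation gives an 81.9 kcal/mol barrier in electronic energy above the minimum at the reactant end of the path at M06-2X/def2-TZVP//B3LYP-D3(BJ)/def2-SVP in the gas phase. From the third level comes an 81.9 kcal/mol barrier in electronic energy above the minimum at the reactant end of the path at ωB97M-V/def2-TZVP//B3LYP-D3(BJ)/def2-SVP in the gas phase.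

Now the two ends of the path. Going from the aziridine to the charge-separated product, the calculation gives a 69.9 kcal/mol reaction energy in electronic energy between the minima at the two ends of the path at B3LYP-D3(BJ)/def2-SVP in the gas phase. The second level gives a 69.7 kcal/mol reaction energy in electronic energy between the minima at the two ends of the path at M06-2X/def2-TZVP//B3LYP-D3(BJ)/def2-SVP in the gas phase. The third gives a 68.8 kcal/mol reaction energy in electronic energy between the minima at the two ends of the path at ωB97M-V/def2-TZVP//B3LYP-D3(BJ)/def2-SVP in the gas phase.

That leaves the question of how much the barrier moves when the level is changed. As the calculation has it, set against B3LYP-D3(BJ)/def2-SVP, M06-2X/def2-TZVP//B3LYP-D3(BJ)/def2-SVP moves the barrier, counted from the minimum at the reactant end of the path, by 0.8 kcal/mol, which counts as about the same, both in electronic energy in the gas phase. For the remaining level, set against B3LYP-D3(BJ)/def2-SVP, ωB97M-V/def2-TZVP//B3LYP-D3(BJ)/def2-SVP moves the barrier, counted from the minimum at the reactant end of the path, by 0.8 kcal/mol, which counts as about the same, both in electronic energy in the gas phase.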